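`CC[C:6]#[N+:8][CH2-:7].CC(C)(C)[C:9]#[CH:1]>>CC[C:6]1=[N:8][CH2:7][CH:1]=[C:9]1C(C)(C)C`

`CC[C:6]#[N+:8][CH2-:7].C[Si](C)(C)[C:9]#[CH:1]>>CC[C:6]1=[N:8][CH2:7][CH:1]=[C:9]1[Si](C)(C)C`

As drawn, from left to right, either reaction is a 1,3-dipolar cycloaddition of a nitrile ylide to an alkyne.

One group separates the two structures: the tert-butyl member carries a tert-butyl group on C9 of the alkyne, and the trimethylsilyl member carries a trimethylsilyl group on that same atom. The nitrile ylide is common to both reactions. In it, C6 bears an ethyl group and is triply bonded to N8, which carries the formal positive charge, while the methylene carbon C7, attached to N8, carries the formal negative charge. The other molecule is a terminal alkyne in each case: C1 bears the hydrogen, and C9 bears the varied group. In both reactions two bonds form, C6-C9 and C7-C1, and none is drawn as breaking. C9-C1, a triple bond in the alkyne, is drawn as a double bond in the product, and the carbon-nitrogen triple bond of the ylide is also drawn as a double bond there. The varied group stands directly on C9, one of the atoms that gains a new bond. Each product is a five-membered ring of one nitrogen and four carbons, holding one carbon-nitrogen double bond, one carbon-carbon double bond and one methylene carbon. On that ring, the ethyl group and the varied group stand on neighbouring carbons.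

A gap is called only where it is larger than 1.0 kcal/mol; both levels use one set of geometries, optimised at B3LYP-D3(BJ)/def2-SVP; all barriers here are electronic energies in the gas phase; the two barriers have the same kind of zero: the separated molecules.

The tert-butyl member's barrier stands at 13.0 kcal/mol and the trimethylsilyl member's at 10.0 kcal/mol at B3LYP/def2-SVP: the two lie 3.0 kcal/mol apart, and the trimethylsilyl member has the lower barrier.

At B3LYP-D3(BJ)/def2-SVP one finds a barrier of 6.0 kcal/mol for the tert-butyl member and of 2.4 kcal/mol for the trimethylsilyl member, a gap of 3.6 kcal/mol with the trimethylsilyl member as the lower.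

Going from B3LYP/def2-SVP to B3LYP-D3(BJ)/def2-SVP, the barrier of the tert-butyl member moves by -7.0 kcal/mol, that of the trimethylsilyl member by -7.6 kcal/mol; taken as the trimethylsilyl member's barrier less the tert-butyl member's, the gap is -3.0 kcal/mol at B3LYP/def2-SVP and -3.6 kcal/mol at B3LYP-D3(BJ)/def2-SVP, a move of 0.6 kcal/mol.

With 260 pairs of 262 reactions of this class counted, the sizes of the moves have these medians: 6.0 kcal/mol for a barrier, 0.7 kcal/mol for a gap; for eight of ten gaps the move is 2.0 kcal/mol or less; the order that is called at B3LYP/def2-SVP, in 144 pairs, stands at B3LYP-D3(BJ)/def2-SVP in 109, is turned round in 15 and is too close to call in 20; this pair is among those counted.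

Should a further pair of this class come up, the gap at B3LYP/def2-SVP stands for the gap at B3LYP-D3(BJ)/def2-SVP, give or take 2.0 kcal/mol in eight cases of ten; the barriers themselves move at least twice as far: 6.0 kcal/mol in the median against 0.7 kcal/mol; what is counted is what the change of level does to a pair's gap, not the error of either level.

Here the gap moves by 0.6 kcal/mol, which is within the allowance of 2.0 kcal/mol; and the order stands: the lower barrier is the trimethylsilyl member's at B3LYP/def2-SVP and at B3LYP-D3(BJ)/def2-SVP.

How often such an estimate holds was counted on some computed cases of the class; for further cases it may hold less often.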